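Groups on the reacting atoms, straight from the drawing: `C[N+:9](C)([C@@H:7](c1ccc(Br)cc1)[CH:3]=[CH2:6])[O-:2]>>C[N:9](C)[O:2][CH2:6]/[CH:3]=[CH:7]\c1ccc(Br)cc1`. As drawn, from left to right, this step is a [2,3]-Meisenheimer rearrangement of an allylic amine oxide.

N9 carries four substituents: two methyl groups, the oxide oxygen O2 and the benzylic carbon C7. The drawing puts a formal plus on N9 and a formal minus on O2, and the molecule as a whole is neutral. N9 is the only neighbour of O2 in the reactant. C7 is a stereocentre with four different substituents: N9, one hydrogen, a para-bromophenyl ring and the vinyl carbon C3. C3 bears one hydrogen and is double-bonded to C6, a terminal methylene carbon with two hydrogens. So the reacting atoms make a chain that reads O2, N9, C7, C3, C6, with O2 and C6 at its two ends and no bond between them in the reactant. The two methyl groups on N9 stand outside that chain, and so does the aryl ring on C7, with its bromine para to C7.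

One bond forms, one breaks, and two change their order. C6-O2 forms, joining the two ends of the chain. C7-N9 breaks, which separates the benzylic carbon from the nitrogen. C3-C7 rises to a double bond. C6-C3 drops to a single bond. The nitrogen-oxygen bond is there on both sides, drawn single.

In the product `C[N:9](C)[O:2][CH2:6]/[CH:3]=[CH:7]\c1ccc(Br)cc1`, what is new is an oxygen-bound methylene at C6 and a double bond at C7 that carries the para-bromophenyl ring, drawn cis to C6. C7 is an alkene carbon, a stereocentre in the reactant only, and N9 and O2 carry no formal charge.

In this class one molecule passes through the saddle point; level, geometries and harmonic frequencies: B3LYP-D3(BJ)/def2-SVP; an ideal gas, 298.15 K, 1 atm; barriers count from the reactant at its lowest located minimum.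

The Gibbs free energy of activation is the electronic barrier plus the changes in zero-point energy and thermal enthalpy, plus the entropy term, which is minus the temperature times the change in entropy.

In electronic energy 11.1 kcal/mol, in free energy 10.8 kcal/mol: this reaction's correction comes to -0.3 kcal/mol.

In the 33 reactions counted for this class the median correction is -0.9 kcal/mol, four in five from -1.8 kcal/mol to -0.3 kcal/mol; here it lies at the upper end of that range.

Taking 0.9 kcal/mol off the electronic barrier of each of these reactions gave the one in free energy to within 0.9 kcal/mol in at least four cases in five: the margin to keep.

Here: 11.1 kcal/mol less 0.9 kcal/mol leaves 10.2 kcal/mol, against 10.8 kcal/mol computed: 0.6 kcal/mol apart, inside the margin. This step's electronic barrier is better taken from ωB97M-V/def2-TZVP, which on the same geometries gives 22.7 kcal/mol.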